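Start with the groups at the reacting atoms, read off `CO[C:9]1=[N:6][C@H:5](c2cccc([N+](=O)[O-])c2)[CH2:1]1>>CO[C:9](/[N:6]=[CH:5]\c1cccc([N+](=O)[O-])c1)=[CH2:1]`: C9 carries a methoxy group through its oxygen, C5 carries one hydrogen and a phenyl ring with a nitro group meta to the point of attachment, and C1 is a methylene with two hydrogens. The step drawn here, read from left to right, is a four-electron ring opening of a 1-azetine.

The reactant has a four-membered ring with one nitrogen and three carbons in it. Going round, C9 is double-bonded to N6, N6 is singly bonded to C5, C5 is singly bonded to C1, and C1 is singly bonded back to C9. C9 therefore bears both the ring nitrogen and the methoxy oxygen, and N6 has no hydrogen and no substituent beyond its two ring neighbours. C5 is the one stereocentre, drawn with a defined configuration. The formal charges sit in the nitro group, plus on its nitrogen and minus on one oxygen, on both sides of the arrow. The methoxy group and the nitrophenyl ring stay as they are.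

Four bonds change, all between ring atoms. C1-C5 breaks, and that opens the ring. C1-C9 rises to a double bond. N6-C5 rises to a double bond. C9-N6 drops to a single bond.

New in the product `[CH2:1]=[C:9](/[N:6]=[CH:5]\c1cccc([N+](=O)[O-])c1)OC` is an open chain with two double bonds: C1 is now a terminal methylene on C9, which keeps its methoxy group, and C5 bears one hydrogen and the nitrophenyl ring and is no stereocentre any more, with C9 and that ring drawn on the same side of the N6-C5 double bond.

Counted from the reactant at its lowest located minimum: electronic energies, gas phase, geometries from B3LYP-D3(BJ)/def2-SVP throughout. This step's barrier reads 36.8 kcal/mol at B3LYP-D3(BJ)/def2-SVP and 42.6 kcal/mol at ωB97M-V/def2-TZVP, a move by +5.8 kcal/mol. The class's own record, 328 steps computed alike: a median move of +3.7 kcal/mol, eight of ten from +2.7 kcal/mol to +5.3 kcal/mol: this step lies over the upper end of that span. Add the class's median to a barrier at B3LYP-D3(BJ)/def2-SVP: in eight of ten or more of these steps the sum lay within 1.6 kcal/mol of the barrier at ωB97M-V/def2-TZVP; on a next step of the class allow for as much. For this step the sum is 40.5 kcal/mol and the barrier at ωB97M-V/def2-TZVP 42.6 kcal/mol: 2.1 kcal/mol apart, outside the allowance.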